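As drawn, the diene `[CH2:3]=[CH:7][C:6](=[CH2:9])C1CC1` carries a cyclopropyl group on the inner carbon C6, while its two ends, C3 and C9, are plain methylene groups. In the partner `[CH2:4]=[C:5](Cl)C=O` the carbon C5 bears both a chlorine atom and the formyl group, and C4 is an unsubstituted methylene end. Two bonds form, C3-C4 and C9-C5. C7-C6 rises to a double bond, while C3-C7, C6-C9 and C4-C5 drop from double to single bonds. The product `O=C[C@@:5]1(Cl)[CH2:4][CH2:3][CH:7]=[C:6](C2CC2)[CH2:9]1` is a cyclohexene in which C5 has four non-hydrogen neighbours. At the transition state the reacting atoms form a ring of six, in the exo arrangement, with the formyl group s-cis to the reacting C4-C5 double bond.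

The forecaster reasoned that the cyclopropyl group feeds electron density into the diene. It reasoned that the formyl group, helped by the chlorine, pulls density out of the other double bond. With open diene ends, the forecaster expected a climb on the low side for a reaction of this type. For the reaction energy it expected a strong release from the trade of two pi bonds for two sigma bonds, and it thought that the fully substituted C5 and the lost conjugation of the formyl group would take something away from that.

A convention is needed before any number: what follows is electronic energy at ωB97M-V/def2-TZVP on geometries from B3LYP-D3(BJ)/def2-SVP in the gas phase wherever nothing else is named, with each barrier counted from the separated molecules. For this saddle point the calculation finds a 15.8 kcal/mol barrier in electronic energy above the separated molecules at ωB97M-V/def2-TZVP//B3LYP-D3(BJ)/def2-SVP in the gas phase. On the height of the climb, the blind forecast of 15.0 kcal/mol for the barrier in electronic energy above the separated molecules at ωB97M-V/def2-TZVP//B3LYP-D3(BJ)/def2-SVP in the gas phase lies 0.8 kcal/mol under the calculated value and counts as a hit. The two sides of the equation are separated by a -49.6 kcal/mol reaction energy in electronic energy between the separate, relaxed molecules of the two sides at ωB97M-V/def2-TZVP//B3LYP-D3(BJ)/def2-SVP in the gas phase. The blind forecast of -38.0 kcal/mol for the reaction energy in electronic energy between the separate, relaxed molecules of the two sides at ωB97M-V/def2-TZVP//B3LYP-D3(BJ)/def2-SVP in the gas phase lies 11.6 kcal/mol over the calculated value.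

The same saddle point carries other numbers once the kind of energy changes. Zero-point energy is the vibrational energy that a molecule keeps even in its lowest vibrational state. With it included, the result is a 17.4 kcal/mol barrier in electronic energy with zero-point energy above the separated molecules at ωB97M-V/def2-TZVP//B3LYP-D3(BJ)/def2-SVP in the gas phase. The next kind in the series yields a 16.8 kcal/mol barrier in enthalpy above the separated molecules at ωB97M-V/def2-TZVP//B3LYP-D3(BJ)/def2-SVP in the gas phase. The step to free energy is of another size: going from electronic energy to free energy (harmonic, 1 atm) at B3LYP-D3(BJ)/def2-SVP in the gas phase raises the barrier, counted from the separated molecules, by 14.8 kcal/mol. In the plain harmonic treatment this appears as a 30.6 kcal/mol barrier in free energy (harmonic, 1 atm) above the separated molecules at ωB97M-V/def2-TZVP//B3LYP-D3(BJ)/def2-SVP in the gas phase. With the low modes handled differently and the standard state changed, one obtains a 29.4 kcal/mol barrier in free energy (low modes after Grimme, 1 M) above the separated molecules at ωB97M-V/def2-TZVP//B3LYP-D3(BJ)/def2-SVP in the gas phase.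

There remains the starting point of the count. The two partners form a complex ahead of the saddle point, and from there the computed figure is an 18.2 kcal/mol barrier in electronic energy above the complex of the two partners at ωB97M-V/def2-TZVP//B3LYP-D3(BJ)/def2-SVP in the gas phase. The free energy counted from that complex is a 20.9 kcal/mol barrier in free energy (low modes after Grimme, 1 M) above the complex of the two partners at ωB97M-V/def2-TZVP//B3LYP-D3(BJ)/def2-SVP in the gas phase.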